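Start with the groups in `C[C:9]#[N+:4][S-:2].CS[CH:7]=[CH2:3]>>CS[C@H:7]1[C:9](C)=[N:4][S:2][CH2:3]1`: you find a methyl group on C9 and a methylthio group on C7, while C3 is a methylene end. The step drawn here, read from left to right, is a 1,3-dipolar cycloaddition of a nitrile sulfide to an alkene. What are you looking at on the left? One molecule is a chain of three atoms, C9, N4 and S2, with a triple bond between C9 and N4, a positive charge on N4 and a negative charge on S2. The other is methyl vinyl sulfide, with its double bond between C7 and C3. And on the right? You see one molecule, a five-membered ring of S2, N4, C9, C7 and C3. Which bonds are new? C9-C7 forms, and S2-C3 forms. What becomes of the multiple bonds? C7-C3 drops to a single bond, and C9-N4 is drawn double in the ring. The product carries neither formal charge, and C7 is drawn as a stereocentre. Electronic energies in the gas phase are used throughout; the geometries come from B3LYP-D3(BJ)/def2-SVP and stay the same at both levels; reaction energies are differences between the separate, relaxed molecules of the two sides. For this step the calculation gives a reaction energy of -43.6 kcal/mol at B3LYP-D3(BJ)/def2-SVP and of -49.4 kcal/mol at ωB97M-V/def2-TZVP: a shift of -5.8 kcal/mol. Among the 792 steps counted for this class, shifts run from -9.4 kcal/mol to -6.3 kcal/mol in eight cases of ten, with a median of -7.6 kcal/mol; this step, one of those counted, lies over that span. For a further step in this class, take 7.6 kcal/mol off its reaction energy at B3LYP-D3(BJ)/def2-SVP to estimate the one at ωB97M-V/def2-TZVP, with a margin of 1.8 kcal/mol (how far the span above reaches from its median); the margin tells how well the one level can stand in for the other in this class, not how accurate either is. This step by the rule: -43.6 kcal/mol less 7.6 kcal/mol comes to -51.2 kcal/mol; at ωB97M-V/def2-TZVP the calculation gives -49.4 kcal/mol, a gap of 1.8 kcal/mol, inside the margin; since the margin is the span's longer side, a step beyond the end nearer the median can still lie inside it.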